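`C/[N:3]=[N+:7](\C)[N-:4]C.C/[CH:1]=[CH:9]\C>>C[N:3]1[N:7](C)[N:4](C)[C@@H:9](C)[C@H:1]1C`

`C/[N:3]=[N+:7](\C)[N-:4]C(=O)C(F)(F)F.C/[CH:1]=[CH:9]\C>>C[N:3]1[N:7](C)[N:4](C(=O)C(F)(F)F)[C@@H:9](C)[C@H:1]1C`

The pair shown is made of two reactions of a single class: each time, from left to right as drawn, a 1,3-dipolar cycloaddition of an azimine to an alkene.

The single change between the methyl member and the trifluoroacetyl member is the group on N4: a methyl group in the methyl member, a trifluoroacetyl group in the trifluoroacetyl member. On the left-hand side of each reaction stand two separate molecules. One is the azimine, an open chain of three nitrogens, N3, N7 and N4, with a methyl group on N3 and another on the middle atom N7. As drawn, N3 and N7 share a double bond, N7 carries the plus charge and N4 the minus charge. The other molecule is the alkene, with the double bond C1-C9 and a methyl group on each of its two carbons. On the right-hand side stands one neutral molecule with a saturated ring of five atoms: three nitrogens and two carbons. Two bonds are new there in both members, N3-C1 and N4-C9. Neither reaction as drawn breaks a bond outright: N3-N7 drops to a single bond, and C1-C9 drops to a single bond. The changed group sits directly on N4, one of the atoms that gains a bond, on both sides of the arrow. In the trifluoroacetyl member, N4 carries a carbonyl carbon, with the oxygen and the trifluoromethyl group one atom away from N4. On the right-hand side N4 is a ring atom, bonded to N7 and C9, and the group stands on it outside the ring.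

Either member's reaction energy is a difference between the separate, relaxed molecules of the two sides: right-hand side less left-hand side; only the kind of energy changes; level and medium stay B3LYP-D3(BJ)/def2-SVP and the gas phase; the four numbers rest on the structures optimised at B3LYP-D3(BJ)/def2-SVP, on which the harmonic frequencies are computed at the same level; two reaction energies within 1.0 kcal/mol of each other are too close to call; otherwise the more negative one is named as the lower; the conditions behind a free energy are an ideal gas at 1 atm for each molecule, and 298.15 K; two molecules end as one in both reactions: translation and rotation are given up for vibration, a loss of entropy that the free energy counts and the electronic energy does not.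

In electronic energy, -31.0 kcal/mol is computed as the reaction energy of the methyl member, -43.4 kcal/mol as that of the trifluoroacetyl member; the trifluoroacetyl member's reaction energy is the lower of the two, by 12.4 kcal/mol.

In free energy the reaction energy of the methyl member is -13.2 kcal/mol and that of the trifluoroacetyl member -23.7 kcal/mol: a difference of 10.5 kcal/mol, and the trifluoroacetyl member lies lower.

The difference, the trifluoroacetyl member's reaction energy less the methyl member's, is what a formal exchange would cost or give: the trifluoroacetyl member's reaction forwards together with the methyl member's backwards.

Between electronic energy and free energy the shifts in reaction energy are +17.8 kcal/mol for the methyl member, +19.7 kcal/mol for the trifluoroacetyl member; that takes the difference from -12.4 kcal/mol to -10.5 kcal/mol: a change of 1.9 kcal/mol.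

For this class the count runs over 300 pairs, which draw on 222 reactions: a reaction energy shifts by 19.1 kcal/mol in the median, a difference by 0.6 kcal/mol (sizes only); eight in ten differences change by 1.0 kcal/mol at most; ranking is possible in electronic energy for 235 pairs: in free energy the ranking comes out the same in 219, opposite in none, too close to call in 16; the pairs counted for the class include this pair.

On a further pair from this class, take the difference as it stands in electronic energy and use that value in free energy: eight pairs out of ten stay within 1.0 kcal/mol; the lower member stays the lower in 219 of 235 pairs that can be ranked; for a single reaction energy the median shift is 19.1 kcal/mol: at least twice a difference's 0.6 kcal/mol; the accuracy of the harmonic treatment is not what these counts test.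

In this pair the difference changes by 1.9 kcal/mol, outside the rule's 1.0 kcal/mol; the trifluoroacetyl member stays the lower member, in electronic energy and in free energy.

How often such an estimate holds was counted on some computed cases of the class; for further cases it may hold less often.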